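`F/[CH:4]=[CH:3]/[CH:8]=[CH2:7].CCC[CH:1]=[O:9]`

Six atoms make up the ring in which the bonds change, C4, C3, C8, C7, O9 and C1, and the step as drawn is `F/[CH:4]=[CH:3]/[CH:8]=[CH2:7].CCC[CH:1]=[O:9]>>CCC[C@@H:1]1[C@@H:4](F)[CH:3]=[CH:8][CH2:7][O:9]1`.

The step drawn here, read from left to right, is a hetero-Diels-Alder reaction of a diene with a heterodienophile.

C4 carries the fluorine and C7 is the methylene end of the diene, while C1 and O9 are the carbonyl carbon and oxygen of the aldehyde. Two bonds form, C4-C1 and C7-O9. C1-O9 drops to a single bond, C4-C3 and C8-C7 each drop to a single bond, and C3-C8 rises to a double bond. In the product, C4 carries the fluorine and C1 the propyl group, neighbours in a ring of six atoms with one oxygen. The transition state is exo, with propyl as the reference group.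

So, notes to self: how high is the saddle point? Which number do I quote as the barrier, and what becomes of it when the kind of energy or the level of theory is swapped?

Unless something else is named, barriers are counted from the separated molecules and given in electronic energy, in the gas phase, at ωB97M-V/def2-TZVP//B3LYP-D3(BJ)/def2-SVP. Read that way, the saddle point has a barrier of 28.9 kcal/mol at ωB97M-V/def2-TZVP//B3LYP-D3(BJ)/def2-SVP in the gas phase, in electronic energy, above the separated molecules. Every figure below belongs to this same saddle point, so I go one kind of energy at a time.

Zero-point energy comes first, with a barrier of 31.1 kcal/mol at ωB97M-V/def2-TZVP//B3LYP-D3(BJ)/def2-SVP in the gas phase, in electronic energy with zero-point energy, above the separated molecules. Enthalpy is the next kind, with a barrier of 30.0 kcal/mol at ωB97M-V/def2-TZVP//B3LYP-D3(BJ)/def2-SVP in the gas phase, in enthalpy, above the separated molecules.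

The free energy of activation is the gap in free energy between the saddle point and the separated reactants at a given temperature and standard state.

The harmonic treatment opens this part, with a barrier of 44.0 kcal/mol at ωB97M-V/def2-TZVP//B3LYP-D3(BJ)/def2-SVP in the gas phase, in free energy (harmonic, 1 atm), above the separated molecules. The treatment of the low modes comes next, with a barrier of 44.7 kcal/mol at ωB97M-V/def2-TZVP//B3LYP-D3(BJ)/def2-SVP in the gas phase, in free energy (low modes after Grimme, 1 atm), above the separated molecules. Switching the standard state for the harmonic case brings a barrier of 42.1 kcal/mol at ωB97M-V/def2-TZVP//B3LYP-D3(BJ)/def2-SVP in the gas phase, in free energy (harmonic, 1 M), above the separated molecules. With both the low modes and the standard state switched, the calculation reaches a barrier of 42.9 kcal/mol at ωB97M-V/def2-TZVP//B3LYP-D3(BJ)/def2-SVP in the gas phase, in free energy (low modes after Grimme, 1 M), above the separated molecules.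

Now the other levels, back in electronic energy.

Keeping the structures of the saddle point and of the minima on both sides as B3LYP-D3(BJ)/def2-SVP gave them, the barrier in electronic energy above the separated molecules in the gas phase is 23.0 kcal/mol at B3LYP-D3(BJ)/def2-SVP, 22.0 kcal/mol at B3LYP-D3(BJ)/6-31G(d), 27.0 kcal/mol at B3LYP-D3(BJ)/def2-TZVP, 24.4 kcal/mol at PBE0-D3(BJ)/def2-TZVP and 28.9 kcal/mol at ωB97M-V/def2-TZVP. Taken one at a time, from B3LYP-D3(BJ)/def2-SVP to B3LYP-D3(BJ)/6-31G(d)//B3LYP-D3(BJ)/def2-SVP the barrier, counted from the separated molecules, moves by 1.0 kcal/mol: the two values count as about the same; both barriers are in electronic energy in the gas phase. Next, from B3LYP-D3(BJ)/def2-SVP to B3LYP-D3(BJ)/def2-TZVP//B3LYP-D3(BJ)/def2-SVP the barrier, counted from the separated molecules, rises by 4.0 kcal/mol; both barriers are in electronic energy in the gas phase. Then, from B3LYP-D3(BJ)/def2-SVP to PBE0-D3(BJ)/def2-TZVP//B3LYP-D3(BJ)/def2-SVP the barrier, counted from the separated molecules, rises by 1.4 kcal/mol; both barriers are in electronic energy in the gas phase.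

Where does the step lead?

The step has a reaction energy of -22.9 kcal/mol at B3LYP-D3(BJ)/def2-SVP in the gas phase, in electronic energy, between the minima at the two ends of the path. It also has a reaction energy of -25.5 kcal/mol at ωB97M-V/def2-TZVP//B3LYP-D3(BJ)/def2-SVP in the gas phase, in electronic energy, between the minima at the two ends of the path.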